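`C[B:4](C)[CH2:3]/[CH:6]=[CH:8]/C1CC1`

B4-C8 and B4-C3 are the two bonds at stake in `C[B:4](C)[CH2:3]/[CH:6]=[CH:8]/C1CC1>>C[B:4](C)[C@@H:8](C1CC1)[CH:6]=[CH2:3]`. As drawn, from left to right, this step is a 1,3-borotropic shift of an allylboron compound. The reactant is a dimethylboron compound: B4 bears two methyl groups and the methylene carbon C3, and C3 is joined to C6. C6 and C8 share a trans double bond, each with one hydrogen, and C8 also bears a cyclopropyl group. The product is an isomer of the reactant in which B4-C8 is the new bond and B4-C3 is gone. C3-C6 rises to a double bond, and C6-C8 drops to a single bond. C3 is now the terminal methylene carbon of a vinyl group attached to C8 through C6. In the product, C8 carries four different partners: B4, C6, the cyclopropyl group and a hydrogen. It is drawn as a stereocentre with one defined configuration. By reaction energy is meant the difference between the reactant and the product, each at its lowest located minimum; one set of geometries, optimised at B3LYP-D3(BJ)/def2-SVP, serves both levels; electronic energies in the gas phase are used throughout. This step's reaction energy reads 6.0 kcal/mol at B3LYP/def2-SVP and 4.5 kcal/mol at B3LYP-D3(BJ)/def2-SVP: the reaction energy shifts by -1.5 kcal/mol. Over 211 counted steps of this class, the median shift is -1.9 kcal/mol, with eight of ten between -2.9 kcal/mol and -0.8 kcal/mol; this step, one of those counted, lies inside that span. As to a further step of the class, take 1.9 kcal/mol off its reaction energy at B3LYP/def2-SVP to estimate the one at B3LYP-D3(BJ)/def2-SVP, give or take 1.1 kcal/mol, as far as that span reaches from the median; such a margin covers the move from one level to the other and says nothing of the error left at the second. Worked on this step, 6.0 kcal/mol less 1.9 kcal/mol makes 4.1 kcal/mol; at B3LYP-D3(BJ)/def2-SVP the calculation gives 4.5 kcal/mol; the difference, 0.4 kcal/mol, is inside the margin.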